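`C1CCC(/[CH:8]=[CH:1]\[CH2:2][O:6][C:4]#[N:7])C1>>C1CCC([C@@H:8]([N:7]=[C:4]=[O:6])[CH:1]=[CH2:2])C1`

`N#Cc1cccc(/[CH:8]=[CH:1]\[CH2:2][O:6][C:4]#[N:7])c1>>N#Cc1cccc([C@H:8]([N:7]=[C:4]=[O:6])[CH:1]=[CH2:2])c1`

One class holds both reactions shown: taken from left to right as drawn, either one is a [3,3]-sigmatropic rearrangement of an allylic cyanate or thiocyanate to an isocyanate or isothiocyanate.

Both the cyclopentyl member and the 3-cyanophenyl member carry one chain on the left-hand side: C8 is double-bonded to C1, C1 is singly bonded to the methylene carbon C2, C2 is bonded to O6, O6 is bonded to C4, and C4 is triple-bonded to N7. This left-hand side is an allylic cyanate. The right-hand side is an allylic isocyanate, in which the nitrogen end of the isocyanate group and a terminal vinyl group both stand on C8. In both reactions the new bond N7-C8 forms and the bond O6-C2 is lost. The bond C1-C8 drops to a single bond, C2-C1 rises to a double bond, C4-O6 rises to a double bond, and N7-C4 drops from a triple to a double bond. The one group that is changed stands on C8, an atom whose bonds change, on both sides of each reaction. In the cyclopentyl member it is a saturated five-membered carbon ring, joined through one ring carbon. In the 3-cyanophenyl member it is a benzene ring, joined through one ring carbon, and its cyano group stands further off, at the meta position of that ring.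

The four reaction energies are electronic energies, computed at B3LYP-D3(BJ)/def2-SVP; one definition serves both members: right-hand side less left-hand side, taken between the reactant and the product, each at its lowest located minimum; two reaction energies within 1.0 kcal/mol of each other are too close to call; otherwise the more negative one is named as the lower; the same structures, those optimised in the gas phase, are used in both media.

The reaction energies in the gas phase are -30.2 kcal/mol (the cyclopentyl member) and -27.8 kcal/mol (the 3-cyanophenyl member): the cyclopentyl member is lower in reaction energy by 2.4 kcal/mol.

The cyclopentyl member has a reaction energy of -28.6 kcal/mol in a conductor-like polarizable continuum model of toluene, the 3-cyanophenyl member one of -26.1 kcal/mol: the cyclopentyl member is lower in reaction energy by 2.5 kcal/mol.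

Run the 3-cyanophenyl member's reaction forwards and the cyclopentyl member's backwards, on paper: the energy of that exchange is the 3-cyanophenyl member's reaction energy less the cyclopentyl member's.

The shifts from the gas phase to the conductor-like model of toluene are +1.6 kcal/mol (the cyclopentyl member) and +1.7 kcal/mol (the 3-cyanophenyl member); that takes the difference from +2.4 kcal/mol to +2.5 kcal/mol: a change of 0.1 kcal/mol.

In this class, where 205 pairs of 147 reactions are counted, the median sizes are 1.5 kcal/mol for the shift of a reaction energy and 0.2 kcal/mol for the change of a difference; in eight pairs out of ten the change stays at 0.5 kcal/mol or less; for the 151 pairs that can be ranked in the gas phase, the ranking in the conductor-like model of toluene is the same in 143, reversed in none and too close to call in 8; that count includes this pair.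

Looking ahead to the next pair of this class, carry the difference in the gas phase over unchanged; eight times out of ten the difference in the conductor-like model of toluene lies within 0.5 kcal/mol of that; the lower member stays the lower in 143 of 151 pairs that can be ranked; for a single reaction energy the median shift is 1.5 kcal/mol, two times the difference's 0.2 kcal/mol or more; agreement between the two settings is counted; the accuracy of the continuum model is a separate matter.

Carried over unchanged, this pair's difference would be off by 0.1 kcal/mol, within the 0.5 kcal/mol allowed; and the cyclopentyl member keeps the lower reaction energy from the gas phase to the conductor-like model of toluene.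

How often such an estimate holds was counted on some computed cases of the class; for further cases it may hold less often.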